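Look at the reactant, `N[C:2](=O)[O:9]/[CH:1]=[O+:6]\[NH-:3]`, and read it as drawn. C2 is a carbonyl carbon that bears an amino group and is tied through O9 to C1. C1 carries one hydrogen and a double bond to O6, which has a formal positive charge. O6 is bonded to N3, which has one hydrogen and a formal negative charge. Now look at the product, `N[C:2](=O)[NH:3][O:6][CH:1]=[O:9]`. What has moved? The carbamoyl group on C2 has left O9 and now sits on N3. So N3-C2 forms and C2-O9 breaks. What happens on the way from O9 to O6? C1-O9 rises to a double bond and C1-O6 drops to a single bond, and both formal charges are gone.

Which atoms take part at the saddle point? Count them with me: C2, O9, C1, O6 and N3. At the saddle point these reacting atoms form a ring of five atoms.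

You need a convention before any energy appears. Here it is: what follows is electronic energy at B3LYP-D3(BJ)/def2-SVP in the gas phase wherever nothing else is named, with each barrier counted from the minimum at the reactant end of the path.

The structures were found at B3LYP-D3(BJ)/def2-SVP, and the other levels are single points on those structures. That leaves you with two questions. How many kilocalories per mole does the barrier move when the level is changed? In which direction does it move each time?

Take the sibling level of the same basis set to begin with. The calculation shows that going from B3LYP-D3(BJ)/def2-SVP to B3LYP/def2-SVP//B3LYP-D3(BJ)/def2-SVP, in electronic energy in the gas phase, raises the barrier, counted from the minimum at the reactant end of the path, by 1.4 kcal/mol. Then take the remaining level, where going from B3LYP-D3(BJ)/def2-SVP to ωB97M-V/def2-TZVP//B3LYP-D3(BJ)/def2-SVP, in electronic energy in the gas phase, lowers the barrier, counted from the minimum at the reactant end of the path, by 2.7 kcal/mol.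

How high is the barrier itself at each of the three? According to the calculation, keeping the structures of the saddle point and of the minima on both sides as B3LYP-D3(BJ)/def2-SVP gave them, the barrier in electronic energy above the minimum at the reactant end of the path in the gas phase is 11.6 kcal/mol at B3LYP-D3(BJ)/def2-SVP, 13.0 kcal/mol at B3LYP/def2-SVP and 8.9 kcal/mol at ωB97M-V/def2-TZVP.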